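What sits at the reacting atoms in `C[C@:8]1([CH:6]=O)[CH:9]=[CH:4][CH:2]=[C:3]1c1ccccc1Cl>>C[C:8]1=[C:3](c2ccccc2Cl)[CH:2]=[CH:4][C@@H:9]1[CH:6]=O`, and which bonds change between them?

Begin with the groups as drawn. C8 carries a methyl group and a formyl group; C6 is the carbon of that formyl group, and it bears one hydrogen and a double-bonded oxygen. C3, a ring neighbour of C8, carries a phenyl ring with a chlorine in the ortho position and has no hydrogen. C9, the other ring neighbour of C8, carries one hydrogen, and C4 and C2 carry one hydrogen each. As drawn, from left to right, this step is a [1,5]-sigmatropic shift of an acyl group around a cyclopentadiene ring.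

The five ring atoms of the reactant run C8, C9, C4, C2, C3 and back to C8. C8 is the one saturated ring atom: its four bonds go to the methyl carbon, C6, C9 and C3, and it is a stereocentre as drawn. The ring double bonds are C9-C4 and C2-C3, linked by the single bond C4-C2.

Now the changes. The C6-C8 bond breaks and the C6-C9 bond forms, so the formyl carbon is bonded to C9 in the product. The formyl group stays intact. Around the ring, C8-C3 rises to a double bond and C4-C2 rises to a double bond, while C9-C4 drops to a single bond and C2-C3 drops to a single bond.

What is new in the product, `C[C:8]1=[C:3](c2ccccc2Cl)[CH:2]=[CH:4][C@@H:9]1[CH:6]=O`, is the saturated ring atom C9, a stereocentre bearing hydrogen and the formyl group, with C8 holding its methyl group on the new double bond to C3.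

Barriers from the reactant at its lowest located minimum, in electronic energy, in the gas phase, on geometries optimised at B3LYP-D3(BJ)/def2-SVP. The barrier of this step: 13.3 kcal/mol at B3LYP-D3(BJ)/def2-SVP; 13.4 kcal/mol at B3LYP-D3(BJ)/def2-TZVP; the move, +0.1 kcal/mol. Eight of ten of the 136 steps of its class computed alike show a move between -0.4 kcal/mol and +0.8 kcal/mol, with a median of +0.3 kcal/mol: this step lies inside that span. A small median move, +0.3 kcal/mol: what counts on a next step of this class computed alike is the allowance, 0.7 kcal/mol around the barrier at B3LYP-D3(BJ)/def2-SVP with the median added: it held in eight of ten or more of these steps. For this step too the sum came within the allowance: 13.6 kcal/mol, 0.2 kcal/mol from its barrier at B3LYP-D3(BJ)/def2-TZVP; without the median added the miss is 0.1 kcal/mol; this step is itself among the 136 steps counted.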